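What did the forecaster have to go on? It had the drawn structures, the list of bonds that change, the level and the medium, and no number from any calculation. The reactants are `C[CH:7]1O[CH2:5]1`, a three-membered ring of C7, C5 and an oxygen with a methyl group on C7, and `[CH-:1]=[N+:8]=[CH2:6]`, in which N8 stands between C1 and C6, with the formal negative charge on C1 and the positive one on N8. The product is `C[CH:7]1O[CH2:5][CH2:6][N:8]=[CH:1]1`, a single six-membered ring. Between these pictures C7-C1 forms, C5-C6 forms and C7-C5 breaks. The reacting atoms C1, N8, C6, C5 and C7 make a ring of five at the saddle point.

How high would the barrier be? The forecaster reasoned that a carbon-carbon single bond has to be partly ruptured while two new carbon-carbon bonds are made, and it thought that such a bond offers no low-lying orbital that invites attack. It therefore expected a barrier above that of an ordinary dipolar addition to a double bond. The forecaster also expected the product to be much more stable than the reactants.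

What would the saddle point look like? The forecaster expected C5-C6 to be a partially formed bond there, and it expected C7-C5 to be stretched but not yet cleanly broken. The forecaster judged that bond making and bond rupture would both be about equally advanced toward the middle of their change, so it expected a central transition state despite the energy released.

What has to be known to test the geometry? The distances come before anything else, and the calculation gives 2.43 Å for C7-C1 and 2.19 Å for C5-C6 and 1.83 Å for C7-C5 at the transition state. Distances alone leave open how much bonding is present, and for that a convention is needed: charges are IAO charges and bond orders are Wiberg bond orders in the IAO basis, at B3LYP-D3(BJ)/def2-SVP on the data set's geometries. The calculation then gives a bond order of 0.37 for C5-C6 at the transition state and a bond order of 0.59 for C7-C5. On how far each has come: C5-C6 has made 38% of its change in bond order, and C7-C5 has made 41% of its change in bond order. For the remaining new bond, C7-C1 has made 29% of its change in bond order. Over the whole set, the three forming and breaking bonds have made 36% of their change in bond order on average.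

What has to be fixed before an energy can be quoted? The convention: energies are given in electronic energy at B3LYP-D3/TZVP in the gas phase, unless something else is named, and a barrier is counted from the separate reactants, each as the data set optimised it on its own. The energies are the RGD1 data set's own, at B3LYP-D3/TZVP; the set assigned the saddle point to this reaction with a trained classifier and reports no path followed from it at a DFT level; bond orders and charges are ours, at B3LYP-D3(BJ)/def2-SVP on the data set's geometries. With that in place the calculation gives a barrier of 50.7 kcal/mol in electronic energy at B3LYP-D3/TZVP in the gas phase (above the separate reactants, each as the data set optimised it on its own). For the balance between the two sides it gives a reaction energy of -70.7 kcal/mol in electronic energy at B3LYP-D3/TZVP in the gas phase (between the molecules of the two sides, each as the data set optimised it on its own). For the way back it gives a 121.4 kcal/mol reverse barrier in electronic energy at B3LYP-D3/TZVP in the gas phase (above the product as the data set optimised it on its own).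

Now the verdicts, item by item. On the height: the blind forecast of 38.0 kcal/mol for the barrier in electronic energy at B3LYP-D3/TZVP in the gas phase (above the separate reactants, each as the data set optimised it on its own) came out 12.7 kcal/mol too low. On the new bond to the methylene carbon of the ring: the blind forecast of 2.15 Å for C5-C6 at the transition state came out 0.04 Å too short, which counts as a hit. On the ring bond that breaks: the forecast of 2.05 Å for C7-C5 came out 0.22 Å too long. On the look of the saddle point: the blind forecast that the transition state would be central does not hold: the transition state is early.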